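What can be read off the drawings before any number is asked for? In `C[N:3]=[O:6]` the nitrogen N3 carries a methyl group and is doubly bonded to O6, which carries nothing else. In `C[CH:2]=[CH2:8]` the carbon C2 bears a methyl group and the hydrogen H2, and its doubly bonded neighbour C8 is a methylene end, one of whose hydrogens is H8. The products are `C[NH:3][OH:6]` and `C[C:2]#[CH:8]`. Two hydrogens therefore change owners. C2-H2 breaks and N3-H2 forms. C8-H8 breaks and O6-H8 forms. In the drawings C2 and C8 end up joined by a triple bond, while N3 and O6 keep a single one. The reacting atoms C2, H2, N3, O6, H8 and C8 make up a ring of six at the transition state.

What would one expect from this alone? The forecaster pictured both hydrogens crossing through a single transition state with no intermediate, so that the path would run in one stage. It reasoned that making an alkyne from an alkene should cost more than the nitroso group gives back, and it therefore expected a late transition state. The forecaster argued that H8 must leave C8 before O6 can capture it, so that the breaking should run ahead of the forming. It thought that a ring with two hydrogens in flight and a costly product side should bring a high barrier.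

Each of these claims needs a number. Two conventions have to be known beforehand: bond orders are Wiberg bond orders in the IAO basis, and barriers are counted from the complex of the two partners; unless something else is named they are given in electronic energy, in the gas phase, at B3LYP-D3(BJ)/def2-SVP.

Where do the four bonds to hydrogen stand at the reactant end of the path? There the thing to look at is how close H2 is to N3 and H8 to O6: 1% into the stretch of the path in which the bonds change, the electronic energy at B3LYP-D3(BJ)/def2-SVP in the gas phase stands at 9.5 kcal/mol above the complex of the two partners; N3-H2 is 1.77 Å long (bond order 0.08), O6-H8 is 2.10 Å long (0.02), C2-H2 is 1.10 Å long (0.86), C8-H8 is 1.10 Å long (0.93).

The next thing to know is where the top of the path lies and what the two hydrogens are doing there. The transition state comes at 63% of the stretch of the path in which the bonds change. At that place each hydrogen sits between its old partner and its new one: 63% into the stretch of the path in which the bonds change, the electronic energy at B3LYP-D3(BJ)/def2-SVP in the gas phase stands at 42.1 kcal/mol above the complex of the two partners; N3-H2 is 1.10 Å long (bond order 0.73), O6-H8 is 1.34 Å long (0.35), C2-H2 is 1.66 Å long (0.17), C8-H8 is 1.26 Å long (0.56). On the position of the saddle point, the blind forecast that the transition state would be late holds: judged by how far the bond changes have come, the transition state is late.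

Do the two new bonds appear side by side? Along the path N3-H2 changes before O6-H8. The midpoints say where: N3-H2 reaches half of its change at 51% of the stretch of the path in which the bonds change, and O6-H8 reaches half of its change at 66% of that stretch. As to the number of stages, the blind forecast that the path would run in one stage holds: along the path the bonds change in one stage. For the pair of bonds that share H8, the forecast that C8-H8 would change before O6-H8 along the path stays open: the calculation does not settle it.

How high is the climb? The path itself has a barrier in electronic energy above the complex of the two partners at B3LYP-D3(BJ)/def2-SVP in the gas phase that comes to 42.1 kcal/mol. A sceptic asks whether a second method tells the same height, and on the same geometries it yields a barrier in electronic energy above the complex of the two partners at ωB97M-V/def2-TZVP//B3LYP-D3(BJ)/def2-SVP in the gas phase that comes to 51.3 kcal/mol. The blind forecast of 47.0 kcal/mol for the barrier in electronic energy above the complex of the two partners at B3LYP-D3(BJ)/def2-SVP in the gas phase was 4.9 kcal/mol too high.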